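The bonds that have to be made in `C[C:4]#[N+:3][CH2-:7].C/[N:8]=[CH:2]/CC(F)(F)F>>C[C:4]1=[N:3][CH2:7][N:8](C)[C@@H:2]1CC(F)(F)F` are C4-C2 and C7-N8. The step drawn here, read from left to right, is a 1,3-dipolar cycloaddition of a nitrile ylide to an imine. On the left, N3 carries the formal positive charge and stands between C4, which bears a methyl group, and the methylene end C7, which carries the formal negative charge. The imine offers C2, which bears a methylene group with the trifluoromethyl group on it, and N8, which bears a methyl group. C2 and N8 are joined by a double bond at the start, and C2-N8 drops to a single bond in the product, while N3-C4 drops from a triple to a double bond. With C4 bonded to C2 and C7 bonded to N8, a five-membered ring closes through C4, N3, C7, N8 and C2. The product carries no formal charges, and C2 is now a stereocentre, drawn with one configuration.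

What does it cost to bring the two molecules to the saddle point where these two bonds take shape? How high is that saddle point above the separated molecules, and how far does its height differ from one level of theory to another? What becomes of the reaction energy of the drawn step across the same levels?

The saddle point and the minima on both sides were optimised at B3LYP-D3(BJ)/def2-SVP. Barriers are counted from the separated molecules; unless something else is named they are given in electronic energy, in the gas phase, at B3LYP-D3(BJ)/def2-SVP. Three further levels are single points on these same structures, and the shifts they bring come first. The first single point changes both functional and basis set. In electronic energy in the gas phase, the change from B3LYP-D3(BJ)/def2-SVP to M06-2X/6-31G(d)//B3LYP-D3(BJ)/def2-SVP moves the barrier, counted from the separated molecules, by 0.0 kcal/mol, which counts as about the same. The second single point again changes both. In electronic energy in the gas phase, the change from B3LYP-D3(BJ)/def2-SVP to ωB97M-V/def2-TZVP//B3LYP-D3(BJ)/def2-SVP raises the barrier, counted from the separated molecules, by 2.4 kcal/mol. The third keeps the basis set and changes the functional. In electronic energy in the gas phase, the change from B3LYP-D3(BJ)/def2-SVP to PBE0-D3(BJ)/def2-SVP//B3LYP-D3(BJ)/def2-SVP moves the barrier, counted from the separated molecules, by 0.9 kcal/mol, which counts as about the same.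

Now the barriers themselves, in the same order. The optimised saddle point starts the series with a barrier in electronic energy above the separated molecules at B3LYP-D3(BJ)/def2-SVP in the gas phase that comes to 2.8 kcal/mol. The first single point gives a barrier in electronic energy above the separated molecules at M06-2X/6-31G(d)//B3LYP-D3(BJ)/def2-SVP in the gas phase that comes to 2.8 kcal/mol. The second single point gives a barrier in electronic energy above the separated molecules at ωB97M-V/def2-TZVP//B3LYP-D3(BJ)/def2-SVP in the gas phase that comes to 5.2 kcal/mol. The third single point comes with two starting points, and the calculation gives a barrier in electronic energy above the separated molecules at PBE0-D3(BJ)/def2-SVP//B3LYP-D3(BJ)/def2-SVP in the gas phase that comes to 1.9 kcal/mol and a barrier in electronic energy above the complex of the two partners at PBE0-D3(BJ)/def2-SVP//B3LYP-D3(BJ)/def2-SVP in the gas phase that comes to 8.3 kcal/mol. One caution: in a basis of this size each partner borrows the other's basis functions once the two are close, which lowers the complex and the transition state by a few kcal/mol against the separated molecules (basis-set superposition).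

The two sides of the drawn step remain to be compared. The optimised minima start this series with a -62.9 kcal/mol reaction energy in electronic energy between the separate, relaxed molecules of the two sides at B3LYP-D3(BJ)/def2-SVP in the gas phase. The first single point gives a -72.1 kcal/mol reaction energy in electronic energy between the separate, relaxed molecules of the two sides at M06-2X/6-31G(d)//B3LYP-D3(BJ)/def2-SVP in the gas phase. The second brings a -67.8 kcal/mol reaction energy in electronic energy between the separate, relaxed molecules of the two sides at ωB97M-V/def2-TZVP//B3LYP-D3(BJ)/def2-SVP in the gas phase. The third brings a -72.6 kcal/mol reaction energy in electronic energy between the separate, relaxed molecules of the two sides at PBE0-D3(BJ)/def2-SVP//B3LYP-D3(BJ)/def2-SVP in the gas phase.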